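In `C[c:3]1[cH:7][cH:2]c(=O)o[cH:5]1` a methyl group sits on C3, and C3 stands between C7 and C5. C5 bears one hydrogen and is bonded to the ring oxygen. C2 bears one hydrogen and is bonded to the carbonyl carbon of the lactone, and C7 bears one hydrogen and links C2 to C3. In `CC(C)(C)[C:4]#[CH:8]` the tert-butyl group sits on C4, and C8 is the terminal alkyne carbon with its one hydrogen.

What do these two molecules make? The reaction as drawn is `C[c:3]1[cH:7][cH:2]c(=O)o[cH:5]1.CC(C)(C)[C:4]#[CH:8]>>CC(C)(C)[C:4]1=[CH:8][C@@H:2]2C(=O)O[C@H:5]1[C:3](C)=[CH:7]2`. The product, `CC1=C[C@@H]2C=C(C(C)(C)C)[C@H]1OC2=O`, is a bicycle: a six-membered carbon ring spanned by a lactone bridge of two atoms, the carbonyl carbon and the ring oxygen.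

Which atoms join? C2-C8 forms and C5-C4 forms, so two new bonds tie the alkyne to the ring at the two carbons that flank the lactone group. The end with the hydrogen, C8, goes to C2, beside the carbonyl carbon. The end with the tert-butyl group, C4, goes to C5, beside the ring oxygen.

What happens to the bonds already there? Drawn with localised double bonds, the ring of the reactant has C2-C7 and C3-C5 as double bonds and C7-C3 as a single bond. In the product C2-C7 drops to a single bond, C3-C5 drops to a single bond and C7-C3 rises to a double bond, which leaves the methyl group on an alkene carbon. C8-C4, a triple bond in the alkyne, is a double bond in the product, with the tert-butyl group still on C4. The lactone group comes through intact, its carbonyl carbon still on C2 and its ring oxygen still on C5.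

How high is this step? No structure was relaxed in a solvent: each number there rests on single points at the gas-phase geometries and is set against the gas phase; energies are electronic, at B3LYP-D3(BJ)/def2-SVP, the barrier counted from the complex of the two partners; 0.5 kcal/mol or less counts as about the same. In the calculation, the closure of C2-C8 and C5-C4 has a barrier of 24.8 kcal/mol in the gas phase. With the conductor-like model, acetonitrile raises the barrier by 0.7 kcal/mol; toluene raises it by 0.4 kcal/mol: the second counts as about the same as in the gas phase. With SMD, acetonitrile raises the barrier by 0.6 kcal/mol; toluene raises it by 0.2 kcal/mol: the second counts as about the same as in the gas phase. For each solvent the two continuum models, the conductor-like one and SMD, give barriers within 0.5 kcal/mol of each other.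

The charges are IAO charges. The labelled atoms are, as drawn, C2, C7, C3 and C5 of the ring and C4 and C8 of the alkyne: C2-C8 and C5-C4 form, C7-C3 rises to a double bond, C2-C7 and C3-C5 drop to single bonds, and C8-C4 goes from a triple to a double bond. Signs aside, the labelled atoms bear about as much charge at the transition state as at the reactant end of the path. Of every 100 steps computed alike whose labelled atoms bear about as much charge, signs aside, at the transition state, acetonitrile in the conductor-like model lowers the barrier in 46, leaves it about the same in 36 and raises it in 18: this step is one of the 18 with the higher barrier; in SMD acetonitrile raises this step's barrier.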